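The bonds to be made in `CO[c:4]1[cH:3][cH:1][cH:8]c(=O)[o:5]1.CC(=O)[C:2]#[CH:7]>>CO[C@:4]12[CH:3]=[CH:1][C@H:8](C(=O)[O:5]1)[C:2](C(C)=O)=[CH:7]2` are C8-C2 and C4-C7, and nothing has to break. The step drawn here, read from left to right, is a Diels-Alder reaction of a 2-pyrone with an alkyne. Partner A is `CO[c:4]1[cH:3][cH:1][cH:8]c(=O)[o:5]1`, which bears C1, C3, C4, O5 and C8, and partner B is `[CH:7]#[C:2]C(C)=O`, which bears C2 and C7.

Reading the drawing, C4 carries the methoxy group and the ring oxygen O5, C8 is bonded to the ring carbonyl carbon, C2 carries the acetyl group, and C7 carries a hydrogen. The rest of the ring has to reorganise as well: C8-C1 and C3-C4 each drop to a single bond, and C1-C3 rises to a double bond. C2-C7, a triple bond in partner B, ends as a double bond. In the product C4 and C8 are the two bridgeheads, linked by three bridges of two atoms each: C3 and C1, C7 and C2, and O5 with the carbonyl carbon.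

Some questions stand open for anyone planning this step. How evenly have the two new bonds come along at the saddle point? Which partner gives electrons? How high is the climb, and where does the step end?

The computed saddle point has a single imaginary frequency of 523i cm-1. Its two forming bonds stand at 2.28 Å for C8-C2 and 2.08 Å for C4-C7 at the transition state. The finished bonds are C8-C2 at 1.53 Å at the product end of the path and C4-C7 at 1.52 Å.

Lengths are one measure of progress, and bond orders are another. Here by bond order is meant the Wiberg bond order in the IAO basis, by charge the IAO charge, at B3LYP-D3(BJ)/def2-SVP. C8-C2 has made 30% of its change in bond order at the transition state, and C4-C7 has made 40% of its change in bond order. On the ring itself there is a C1-C3 bond order of 1.52 beside a C3-C4 bond order of 1.22. On average the two forming bonds stand at 35% of their change in bond order, and the saddle point is early. In the calculation, the path runs in one stage.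

Now the electrons. Looking at the frontier orbitals, the gap from the HOMO of partner B to the LUMO of partner A at B3LYP-D3(BJ)/def2-SVP, 6.0 eV, is larger than the gap from the HOMO of partner A to the LUMO of partner B at B3LYP-D3(BJ)/def2-SVP, 4.3 eV. At the saddle point, partner A has given up 0.09 e of charge at the transition state, and partner B has taken up 0.09 e of charge at the transition state.

That leaves the energy. In what comes next, barriers are counted from the complex of the two partners; unless something else is named they are given in free energy (harmonic, 1 atm), in the gas phase, at ωB97M-V/def2-TZVP//B3LYP-D3(BJ)/def2-SVP. The calculation gives a barrier of 29.3 kcal/mol in free energy (harmonic, 1 atm) above the complex of the two partners at ωB97M-V/def2-TZVP//B3LYP-D3(BJ)/def2-SVP in the gas phase. The step ends with a reaction energy of -25.3 kcal/mol in free energy (harmonic, 1 atm) between the minima at the two ends of the path at ωB97M-V/def2-TZVP//B3LYP-D3(BJ)/def2-SVP in the gas phase.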